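In `FC(F)(F)c1ccc([S@@:5]([CH2:6][CH3:1])=[O:3])cc1>>[CH2:1]=[CH2:6].FC(F)(F)c1ccc([S:5][OH:3])cc1`, the sulfur S5 carries three partners: the oxygen O3, drawn with a double bond; the methylene carbon C6 of an ethyl group; and a benzene ring with a trifluoromethyl group para to S5. Next to C6 stands the methyl carbon C1, which holds H1 among its three hydrogens.

The step drawn here, read from left to right, is a sulfoxide syn elimination.

Which bonds to carbon are lost? C6-S5 breaks, and H1-C1 breaks. The two carbons of the ethyl group leave as ethene, `[CH2:1]=[CH2:6]`, in which C1-C6 rises to a double bond. Each of these carbons carries two hydrogens in that product.

Where does the hydrogen end up? H1 passes from C1 to O3, and H1-O3 forms. The second product is the sulfenic acid `[OH:3][S:5]c1ccc(C(F)(F)F)cc1`. Its sulfur has two partners, the ring and O3. The sulfur-oxygen bond, drawn double in the sulfoxide, is drawn single in this product.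

The barriers told here are electronic energies, all at B3LYP-D3(BJ)/def2-SVP; no structure was relaxed in a solvent model: each such model acts on the gas-phase geometries as they are; the zero of every barrier is the reactant at its lowest located minimum.

For this step a barrier of 25.9 kcal/mol in a conductor-like polarizable continuum model of acetonitrile stands beside one of 25.2 kcal/mol in the SMD (solvation model based on density) continuum model of acetonitrile, a shift of -0.7 kcal/mol with the change of model.

With 96 steps of this class counted, eight of ten shifts lie from -1.0 kcal/mol to -0.4 kcal/mol, around a median of -0.8 kcal/mol; this step belongs to those counted and lies within that span.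

Where a further step of this class comes in, its barrier in the conductor-like model of acetonitrile less 0.8 kcal/mol stands for the one in the SMD model of acetonitrile, plus or minus 0.4 kcal/mol, the span's greatest distance from the median; such a margin leaves each model's own error aside.

Worked through for this step, 25.9 kcal/mol less 0.8 kcal/mol equals 25.1 kcal/mol; the barrier computed in the SMD model of acetonitrile is 25.2 kcal/mol, a distance of 0.1 kcal/mol, inside the margin; the barrier in the conductor-like model of acetonitrile, left as it is, lies 0.7 kcal/mol from the value computed in the SMD model of acetonitrile. On the same geometries the more reliable ωB97M-V/def2-TZVP puts this step's gas-phase barrier 12.1 kcal/mol higher than B3LYP-D3(BJ)/def2-SVP does.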